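`Fc1ccc([NH2+:5][BH3-:7])cc1.C[CH:9]=[O:1]>>Fc1ccc([NH:5][BH2:7])cc1.C[CH2:9][OH:1]`

`Fc1ccc([NH2+:5][BH3-:7])cc1.[CH2:9]=[O:1]>>Fc1ccc([NH:5][BH2:7])cc1.[CH3:9][OH:1]`

Taken from left to right as drawn, the one reaction is a transfer of two hydrogens from an amine borane to a carbonyl group and so is the other.

The single change between the two is the group on C9: a methyl group in the methyl member, a hydrogen in the hydrogen member. On the left-hand side of each reaction stand two molecules. One is the same amine borane in both members: a fluorophenyl ring on N5, with N5 bonded to B7 and carrying H5, and B7 carrying H7. N5 is drawn with a positive formal charge and B7 with a negative one. The other molecule is a carbonyl compound with a C9-O1 double bond: acetaldehyde in the methyl member, formaldehyde in the hydrogen member. The right-hand side also holds two molecules: an aminoborane with N5 and B7 drawn free of formal charges, and an alcohol, which is ethanol in the methyl member and methanol in the hydrogen member. The right-hand side has two bonds that the left-hand side lacks, H5-O1 and H7-C9. The bonds H5-N5 and B7-H7 are gone, and C9-O1 drops to a single bond. The changed group sits directly on C9 on both sides, so it stands on an atom whose bonds change.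

Structures are not part of the comparison: reactants and products are those of B3LYP-D3(BJ)/def2-SVP, and so are the harmonic frequencies; only the kind of energy changes; level and medium stay B3LYP-D3(BJ)/def2-SVP and the gas phase; both reaction energies are defined alike: the difference between the separate, relaxed molecules of the two sides, with the left-hand side subtracted; lower means more negative or less positive, and a lower member is named only where the two differ by more than 1.0 kcal/mol; each free energy is that of ideal gases at 1 atm and 298.15 K.

In electronic energy the reaction energy of the methyl member is -25.4 kcal/mol and that of the hydrogen member -30.9 kcal/mol, so that the hydrogen member lies 5.5 kcal/mol lower.

For the reaction energy in free energy the calculation returns -22.2 kcal/mol for the methyl member and -28.4 kcal/mol for the hydrogen member; the hydrogen member's reaction energy is the lower of the two, by 6.2 kcal/mol.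

The hydrogen member's reaction energy less the methyl member's equals the energy of an exchange on paper, in which the hydrogen member's reaction runs forwards and the methyl member's backwards.

As the kind of energy changes, the methyl member's reaction energy shifts by +3.2 kcal/mol, the hydrogen member's by +2.5 kcal/mol; the difference between the two changes by 0.7 kcal/mol, from -5.5 kcal/mol to -6.2 kcal/mol.

For 271 pairs from 249 reactions of the class, this change of the kind of energy shifts a reaction energy by 2.0 kcal/mol and the difference within a pair by 0.4 kcal/mol, median sizes; in eight pairs out of ten the difference changes by at most 0.8 kcal/mol; of 198 pairs with a lower member in electronic energy, that member is still the lower in free energy in 184, the other one in none, and the call is too close in 14; this pair was itself counted.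

If the pair is a new one of this class, the difference in electronic energy is kept as the estimate in free energy, with 0.8 kcal/mol either way covering eight cases out of ten; the lower member stays the lower in 184 of 198 pairs that can be ranked; for a single reaction energy the median shift is 2.0 kcal/mol, two times the difference's 0.4 kcal/mol or more; agreement between the two settings is counted; the accuracy of the harmonic treatment is a separate matter.

Held against that rule, this pair's difference changes by 0.7 kcal/mol, within the rule's 0.8 kcal/mol; and the hydrogen member keeps the lower reaction energy from electronic energy to free energy.

How often such an estimate holds was counted on some computed cases of the class; for further cases it may hold less often.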